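The two reactants are copies of one molecule, `O=C=CCl`, a cumulene in which a central carbon carries an oxygen on one side and a terminal carbon on the other. That terminal carbon bears one hydrogen and one chlorine. In the labelled reaction `O=[C:2]=[CH:4]Cl.ClC=[C:7]=[O:1]>>O=[C:2]1[C@@H:4](Cl)/[C:7](=C\Cl)[O:1]1` the two copies play different parts. One offers its carbon-carbon double bond, C2 being the central carbon and C4 the chlorine-bearing end. The other offers its carbon-oxygen double bond, C7 being the central carbon and O1 the oxygen; its own chlorine sits on the carbon next to C7, which stays outside the ring as an exocyclic double bond. Two bonds form, C4-C7 and C2-O1. In the drawn structures C4-C2 drops to a single bond, and C7-O1 drops to a single bond. The product `O=[C:2]1[O:1]/[C:7](=C/Cl)[C@@H:4]1Cl` is a four-membered ring that contains one oxygen and carries a carbonyl oxygen on C2.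

A forecaster who saw only these structures reasoned that the central carbon of each cumulene would be the electrophilic site and that the terminal carbon and the oxygen would be the nucleophilic ones. It therefore expected C4 to attack C7 as the opening contact. The forecaster argued that negative charge would then gather on O1 and positive charge on C2, so that closure through C2-O1 should come afterwards. On this reasoning one saddle point was expected, with the path running through it in two stages. The forecaster judged that giving up two cumulated double bonds while a small ring is built should be costly, and it guessed the barrier on that footing. It pictured one bond partly made and the other scarcely started at the saddle point, and it concluded that the transition state would be central.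

Some conventions are needed for what comes next: by bond order is meant the Wiberg bond order in the IAO basis, and the level is B3LYP-D3(BJ)/def2-SVP in the gas phase and the energies are given in electronic energy, unless something else is named; a barrier is counted from the complex of the two partners.

The place to look on the way up is the pair of contacts between the two molecules: 25% into the stretch of the path in which the bonds change, the electronic energy at B3LYP-D3(BJ)/def2-SVP in the gas phase stands at 17.0 kcal/mol above the complex of the two partners; C4-C7 is 2.09 Å long (bond order 0.28), C2-O1 is 2.41 Å long (0.08). The top of the profile is located next, for the transition state comes at 34% of the stretch of the path in which the bonds change. On its position, the blind forecast that the transition state would be central does not hold: judged by how far the bond changes have come, the transition state is early. The height of that top comes out as a barrier of 18.6 kcal/mol in electronic energy above the complex of the two partners at B3LYP-D3(BJ)/def2-SVP in the gas phase. A single-point energy on the same geometries yields a barrier of 19.0 kcal/mol in electronic energy above the complex of the two partners at ωB97M-V/def2-TZVP//B3LYP-D3(BJ)/def2-SVP in the gas phase. The blind forecast of 23.0 kcal/mol for the barrier in electronic energy above the complex of the two partners at B3LYP-D3(BJ)/def2-SVP in the gas phase came out 4.4 kcal/mol too high.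

Beyond the top, the question is how each of the two contacts becomes a ring bond. For the carbon-carbon contact, C4-C7 reaches half of its change at 37% of the stretch of the path in which the bonds change; for the carbon-oxygen contact, C2-O1 reaches half of its change at 65% of that stretch. As to the sequence, the blind forecast that C4-C7 would change before C2-O1 along the path holds: along the path C2-O1 lags behind C4-C7. Regarding the form of the profile, the forecast that the path would run in two stages does not hold: the path has a single stage. What remains is the closed ring at the product end: 100% into the stretch of the path in which the bonds change, the electronic energy at B3LYP-D3(BJ)/def2-SVP in the gas phase stands at 17.0 kcal/mol below the complex of the two partners; C4-C7 is 1.52 Å long (bond order 0.96), C2-O1 is 1.42 Å long (0.92).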